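What did the forecaster have in hand, and what was missing? It had the two drawn molecules, the list of bonds that change, and the method by which the answer would be produced. It had no energy, no length and no bond order. The naming comes before anything else: partner A is `[CH2:2]=[N+:1]([O-:5])C1CC1`, which bears N1, C2 and O5, and partner B is `[CH2:9]=[CH:8]CC#N`, which bears C8 and C9. As drawn, N1 carries a cyclopropyl ring and a formal positive charge, O5 a formal negative charge, and C2 is a methylene end. In the other molecule a methylene group stands between C8 and the cyano group, and C9 is the terminal carbon of the double bond. The product `N#CC[C@@H:8]1[CH2:9][CH2:2][N:1](C2CC2)[O:5]1` holds a new five-membered ring, made when C2-C9 forms and O5-C8 forms.

From these structures the forecaster reasoned that the cyano group would perturb the double bond only mildly, since it acts through an intervening methylene. It thought the case should therefore be close to a plain addition to an unactivated alkene. The forecaster pictured both new bonds closing in one event, and it expected the carbon-carbon bond to be the more advanced of the two and the carbon-oxygen bond to be the longer at the saddle point. The forecaster judged that the saddle point should be central. For the barrier the forecaster assumed the range it thought typical of such additions, and it expected the cyano group to help slightly.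

What has to be known to test any of this? The geometry of the saddle point is the place to start, and within it the carbon-carbon contact. The optimised structure has C2-C9 measuring 2.10 Å at the transition state. The forecast of 2.22 Å for C2-C9 is 0.12 Å longer than the calculated value and counts as a hit. The second contact is the one to oxygen, and there the same structure shows O5-C8 measuring 2.14 Å. On this distance, the forecast of 2.38 Å for O5-C8 is 0.24 Å longer than the calculated value. For scale, the finished ring has C2-C9 measuring 1.54 Å at the product end of the path and O5-C8 measuring 1.44 Å.

A length alone does not tell how much bond there is. That question needs a definition: charges are IAO charges and bond orders are Wiberg bond orders in the IAO basis, at B3LYP-D3(BJ)/def2-SVP. By this count C2-C9 has covered 45% of the way to its product bond order at the transition state, and O5-C8 has covered 35% of the way to its product bond order. How do the two compare directly? The bond order of O5-C8 at the transition state, 0.33, is smaller than that of C2-C9, 0.45. The three bonds that give up bond order can be asked the same thing; the analysis returns C2-N1 with a bond order of 1.34 at the transition state, C9-C8 with a bond order of 1.51 and N1-O5 with a bond order of 1.22. Is there any halt on the way? The path runs in one stage. Averaged, the two forming bonds have made 40% of their change in bond order on average at the transition state. As to where the saddle point lies, the blind forecast that the transition state would be central holds: the transition state is central.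

Now the energies, and a sceptic asks what is being counted and from where. The convention is this: what follows is electronic energy at ωB97M-V/def2-TZVP on geometries from B3LYP-D3(BJ)/def2-SVP in the gas phase wherever nothing else is named, with each barrier counted from the separated molecules. What does each molecule pay to reach its shape at the saddle point? The electronic distortion energy of partner A at B3LYP-D3(BJ)/def2-SVP in the gas phase, 14.8 kcal/mol, is larger than that of partner B, 9.2 kcal/mol. Against that cost stands an electronic interaction energy of -20.0 kcal/mol between the two distorted partners at the transition state at B3LYP-D3(BJ)/def2-SVP in the gas phase. At the level of the geometry the calculation finds a barrier in electronic energy above the separated molecules at B3LYP-D3(BJ)/def2-SVP in the gas phase that comes to 4.1 kcal/mol. The ring closure as a whole comes with a reaction energy of -37.2 kcal/mol in electronic energy between the separate, relaxed molecules of the two sides at ωB97M-V/def2-TZVP//B3LYP-D3(BJ)/def2-SVP in the gas phase. What remains is the height that was asked for, and the answer is a barrier in electronic energy above the separated molecules at ωB97M-V/def2-TZVP//B3LYP-D3(BJ)/def2-SVP in the gas phase that comes to 9.2 kcal/mol. Regarding that height, the blind forecast of 15.0 kcal/mol for the barrier in electronic energy above the separated molecules at ωB97M-V/def2-TZVP//B3LYP-D3(BJ)/def2-SVP in the gas phase lies 5.8 kcal/mol over the calculated value.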